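Let me work this through. I start at the reactant end of the path, with every bond of the ring still as drawn. The reaction as drawn is `C[C@@H:5]1[CH:3]=[C:1](c2ccc(C#N)cc2)[CH2:8][S:7]1(=O)=O>>C/[CH:5]=[CH:3]\[C:1](c1ccc(C#N)cc1)=[CH2:8].O=[S:7]=O`.

The step drawn here, read from left to right, is a cheletropic loss of sulfur dioxide from a 3-sulfolene to a diene.

I read the left side. The ring has five atoms: S7, C5, C3, C1 and C8. S7 carries two oxygens, each by a double bond. C5 carries a methyl group and one hydrogen, and it is a stereocentre. C1 carries an aryl ring with a cyano group para to the ring bond. C8 is the methylene of the ring. C3 and C1 share the only carbon-carbon double bond of the ring.

Now the right side. Sulfur ends with two oxygens and no carbon. The chain C5, C3, C1, C8 stays connected. The aryl ring and its cyano group appear unchanged, and the methyl group stays on C5.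

So I can list the changes. Two bonds break: C5-S7 and C8-S7. C5-C3 rises to a double bond. C1-C8 rises to a double bond. C3-C1 drops to a single bond. No atom gains a new neighbour.

Three things are open. Where along the path does the transition state lie? How high is the barrier? Do C5-S7 and C8-S7 break together, or one after the other? I commit to walking the path from left to right.

Energies come next, and I fix what they mean: unless something else is named, an energy here is an electronic energy at B3LYP-D3(BJ)/def2-SVP in the gas phase, and a barrier is counted from the minimum at the reactant end of the path. Bond orders need a definition too: the charges are IAO charges and the bond orders are of Wiberg's kind, in the IAO basis.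

I step onto the path and watch the two bonds to sulfur. In the calculation, 25% into the stretch of the path in which the bonds change, the electronic energy at B3LYP-D3(BJ)/def2-SVP in the gas phase stands at 15.0 kcal/mol above the minimum at the reactant end of the path; C5-S7 is 2.16 Å long (bond order 0.53), C8-S7 is 1.92 Å long (0.67).

Next I look for the top of the climb. Where is it? The transition state lies at 55% of the stretch of the path in which the bonds change. Judged by how far the bond changes have come, the transition state is central.

I want the same two bonds at that spot. 55% into the stretch of the path in which the bonds change, the electronic energy at B3LYP-D3(BJ)/def2-SVP in the gas phase stands at 23.0 kcal/mol above the minimum at the reactant end of the path; C5-S7 is 2.51 Å long (bond order 0.25), C8-S7 is 2.18 Å long (0.42).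

How high is that top? The climb comes out as a 23.0 kcal/mol barrier in electronic energy above the minimum at the reactant end of the path at B3LYP-D3(BJ)/def2-SVP in the gas phase. Beside it stands a 37.1 kcal/mol barrier in electronic energy above the minimum at the reactant end of the path at ωB97M-V/def2-TZVP//B3LYP-D3(BJ)/def2-SVP in the gas phase.

Now the question of the two bonds to sulfur. Along the path the bonds change in one stage. C5-S7 is further along than C8-S7 at the transition state. I take each bond on its own over the whole stretch. C5-S7 is half changed at 41% of the stretch of the path in which the bonds change, and C8-S7 is half changed at 59% of that stretch.

I stay with the same two bonds and walk on past the top. 77% into the stretch of the path in which the bonds change, the electronic energy at B3LYP-D3(BJ)/def2-SVP in the gas phase stands at 18.6 kcal/mol above the minimum at the reactant end of the path; C5-S7 is 2.72 Å long (bond order 0.09), C8-S7 is 2.44 Å long (0.20).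

The point at 77% of that stretch is not the path's end: its energy stands 17.1 kcal/mol above the minimum at the product end of the path. The step carries a 1.5 kcal/mol reaction energy in electronic energy between the minima at the two ends of the path at B3LYP-D3(BJ)/def2-SVP in the gas phase. With the geometries unchanged, a better level, ωB97M-V/def2-TZVP, gives this step a reaction energy of +13.8 kcal/mol.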